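In `F[C:7]([CH:9]=[CH2:6])=[CH2:5].c1coc([CH:1]=[S:4])n1>>F[C:7]1=[CH:9][CH2:6][S:4][C@@H:1](c2ncco2)[CH2:5]1` I need two new bonds: C5-C1 and C6-S4. Nothing breaks outright. C1-S4 drops to a single bond. C5-C7 drops to a single bond. C9-C6 drops to a single bond. C7-C9 rises to a double bond. I walk round the product ring and count six atoms: C1, S4, C6, C9, C7, C5.

The step drawn here, read from left to right, is a hetero-Diels-Alder reaction of a diene with a thiocarbonyl compound.

Now I name the players. Partner A is `[CH2:6]=[CH:9][C:7](=[CH2:5])F`, which bears C5, C6, C7 and C9, and partner B is `[S:4]=[CH:1]c1ncco1`, which bears C1 and S4.

Next, the groups. Fluorine is bonded to C7, and C7 is joined to C5 and C9. C5 and C6 are the two methylene ends of partner A. C1 carries one hydrogen and the oxazole ring. S4 is bonded to C1 alone. Each new bond therefore starts at a methylene end, one reaching carbon and one reaching sulfur. That gives me my questions. How long are the two new contacts at the saddle point? Does one bond run ahead? Which partner gives up electrons? Where on the path does the saddle point lie?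

I start with geometry. The optimised transition state has 2.42 Å for C5-C1 and 2.33 Å for C6-S4 at the transition state. I set that beside the product, with C5-C1 measuring 1.55 Å at the product end of the path and C6-S4 measuring 1.85 Å.

Distances alone leave me short of a comparison, so I turn to bond orders. Charges are IAO charges and bond orders are Wiberg bond orders in the IAO basis, at B3LYP-D3(BJ)/def2-SVP. Here, the bond order of C5-C1 at the transition state, 0.28, is smaller than that of C6-S4, 0.45. I put both on a common scale: C5-C1 has made 28% of its change in bond order at the transition state, and C6-S4 has made 45% of its change in bond order. That settles my second question: at the transition state, C6-S4 is further along than C5-C1. The old double bond of partner B stands at C1-S4 with a bond order of 1.46 at the transition state.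

What about the electrons? Partner A has given up 0.12 e of charge at the transition state, and partner B has taken up 0.12 e of charge at the transition state.

I now place the saddle point on the path. On average the two forming bonds stand at 36% of their change in bond order at the transition state, and this is an early transition state. I check the shape of the path as well: the path runs in one stage.

Only now do I ask how high the step is. Energies are given in electronic energy at PBE0-D3(BJ)/def2-SVP//B3LYP-D3(BJ)/def2-SVP in the gas phase and a barrier is counted from the separated molecules, unless something else is named. For the climb I get a barrier of 1.1 kcal/mol at PBE0-D3(BJ)/def2-SVP//B3LYP-D3(BJ)/def2-SVP in the gas phase, in electronic energy, above the separated molecules. Next comes a barrier of 3.6 kcal/mol at PBE0-D3(BJ)/def2-SVP//B3LYP-D3(BJ)/def2-SVP in the gas phase, in electronic energy, above the complex of the two partners. The depth of the complex is no sharp number here: in a double-zeta basis close partners borrow each other's basis functions, and that lowers both the complex and the transition state by a few kcal/mol against the separated molecules.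

Where does the step end? The calculation gives a -49.4 kcal/mol reaction energy at PBE0-D3(BJ)/def2-SVP//B3LYP-D3(BJ)/def2-SVP in the gas phase, in electronic energy, between the separate, relaxed molecules of the two sides.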